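`F[B-:2](F)([CH2:4][CH:6]=[CH2:8])[N+:1](Cc1ccc(Br)cc1)=[CH2:3]`

The ring in which the bonds change has six atoms at the saddle point, N1, B2, C4, C6, C8 and C3, in a chair, for the step `F[B-:2](F)([CH2:4][CH:6]=[CH2:8])[N+:1](Cc1ccc(Br)cc1)=[CH2:3]>>F[B:2](F)[N:1](Cc1ccc(Br)cc1)[CH2:3][CH2:8][CH:6]=[CH2:4]`. As drawn, from left to right, this step is a transfer of the allyl group from boron to the imine carbon within the adduct of an allylborane with an imine, over a ring of six, giving an aminoborane.

In the reactant `[CH2:8]=[CH:6][CH2:4][B-:2](F)(F)[N+:1](=[CH2:3])Cc1ccc(Br)cc1`, B2 carries two fluorine atoms, N1 and the allyl group, and it bears the formal negative charge. The allyl group is bound through C4 and has its double bond between C6 and C8. N1 bears the formal positive charge, with a double bond to C3 and the bromobenzyl group as its other neighbours. The drawing asks for one new bond and one lost: C8-C3 forms and C4-B2 breaks. C6-C4 rises to a double bond. C8-C6 drops to a single bond, and so does N1-C3. In the product `[CH2:4]=[CH:6][CH2:8][CH2:3][N:1](Cc1ccc(Br)cc1)[B:2](F)F`, neither B2 nor N1 bears a formal charge, and the double bond stands at the end of the chain on C3.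

The saddle point and the minima on both sides were optimised at B3LYP-D3(BJ)/def2-SVP in the gas phase, and each other level is a single point on those geometries. What does each of these levels do to the barrier? How high is the barrier at each of them, and what reaction energy goes with the step? The level is B3LYP-D3(BJ)/def2-SVP in the gas phase, the energies are given in electronic energy and a barrier is counted from the reactant at its lowest located minimum, unless something else is named.

One level shares its functional name with the reference: with B3LYP-D3(BJ)/def2-SVP as the reference, B3LYP/6-31G(d)//B3LYP-D3(BJ)/def2-SVP moves the barrier, counted from the reactant at its lowest located minimum, by no more than 0.6 kcal/mol, in electronic energy in the gas phase: the two values count as about the same (this shift includes the effect of dropping the dispersion correction). A second functional stands behind the next level: with B3LYP-D3(BJ)/def2-SVP as the reference, PBE0-D3(BJ)/def2-TZVP//B3LYP-D3(BJ)/def2-SVP moves the barrier, counted from the reactant at its lowest located minimum, by no more than 1.0 kcal/mol, in electronic energy in the gas phase: the two values count as about the same. A third functional comes next: with B3LYP-D3(BJ)/def2-SVP as the reference, ωB97M-V/def2-TZVP//B3LYP-D3(BJ)/def2-SVP gives a barrier, counted from the reactant at its lowest located minimum, that is 3.7 kcal/mol higher, in electronic energy in the gas phase. Then come two levels that share a fourth functional and differ in basis set. For the one, with B3LYP-D3(BJ)/def2-SVP as the reference, ωB97X-D/def2-SVP//B3LYP-D3(BJ)/def2-SVP gives a barrier, counted from the reactant at its lowest located minimum, that is 1.7 kcal/mol higher, in electronic energy in the gas phase. For the other, with B3LYP-D3(BJ)/def2-SVP as the reference, ωB97X-D/def2-TZVP//B3LYP-D3(BJ)/def2-SVP gives a barrier, counted from the reactant at its lowest located minimum, that is 3.0 kcal/mol higher, in electronic energy in the gas phase.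

How high, then, does the saddle point stand at each level? In the same order of levels, the barrier in electronic energy above the reactant at its lowest located minimum in the gas phase, always with the saddle point and the minima on both sides as optimised at B3LYP-D3(BJ)/def2-SVP, comes to 5.6 kcal/mol at B3LYP-D3(BJ)/def2-SVP, 6.2 kcal/mol at B3LYP/6-31G(d), 4.6 kcal/mol at PBE0-D3(BJ)/def2-TZVP, 9.3 kcal/mol at ωB97M-V/def2-TZVP, 7.3 kcal/mol at ωB97X-D/def2-SVP and 8.6 kcal/mol at ωB97X-D/def2-TZVP.

What separates the two ends of the step? The calculation assigns the step a -24.8 kcal/mol reaction energy at B3LYP-D3(BJ)/def2-SVP in the gas phase, in electronic energy, between the reactant and the product, each at its lowest located minimum. The first two single points give a -26.3 kcal/mol reaction energy at B3LYP/6-31G(d)//B3LYP-D3(BJ)/def2-SVP in the gas phase, in electronic energy, between the reactant and the product, each at its lowest located minimum and a -26.2 kcal/mol reaction energy at PBE0-D3(BJ)/def2-TZVP//B3LYP-D3(BJ)/def2-SVP in the gas phase, in electronic energy, between the reactant and the product, each at its lowest located minimum. The third gives a -25.4 kcal/mol reaction energy at ωB97M-V/def2-TZVP//B3LYP-D3(BJ)/def2-SVP in the gas phase, in electronic energy, between the reactant and the product, each at its lowest located minimum. The pair with the shared functional gives a -27.6 kcal/mol reaction energy at ωB97X-D/def2-SVP//B3LYP-D3(BJ)/def2-SVP in the gas phase, in electronic energy, between the reactant and the product, each at its lowest located minimum and a -27.1 kcal/mol reaction energy at ωB97X-D/def2-TZVP//B3LYP-D3(BJ)/def2-SVP in the gas phase, in electronic energy, between the reactant and the product, each at its lowest located minimum.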